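What can be read off the drawing before any number is asked for? The first partner is `C[C:7](=O)[O:4][N:3]=[O:9]`. Its carbon C7 carries a methyl group and a doubly bonded oxygen, and it is tied through O4 to the nitrogen N3, which in turn bears the terminal oxygen O9. The second partner is `[H][H]`, two hydrogen atoms and nothing else. The products are `C[CH:7]=O` and `[NH+:3]([O-:9])=[O:4]`. Comparing the two sides tells which bonds must change. N3-Ha forms and C7-Hb forms. Hb-Ha breaks and C7-O4 breaks. O4 stays with the nitrogen, and C7 keeps its methyl group and its carbonyl oxygen. At the transition state five of the named atoms, C7, O4, N3, Ha and Hb, make up a ring, while O9 sits outside it.

What would someone say who had only these drawings? The forecaster reasoned that splitting the hydrogen molecule with no metal at hand should cost a great deal, and it reasoned that the cramped ring should allow only poor overlap for both new bonds at once. The forecaster expected the carbonyl carbon to take up a hydride-like hydrogen and the nitrogen to take up a proton-like one. On sequence, the forecaster expected the cleavage of the hydrogen molecule to come first, with N3-Ha essentially made at the saddle point. The forecaster thought that C7-O4 would lengthen only afterwards, so that N3-Ha would change before C7-O4 and the path would run in two stages through one transition state. The forecaster judged that hydrogen transfer in mid-course and an untouched carbon-oxygen bond should place the transition state in the central region.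

Now to the calculation, and two conventions have to be fixed before any number can be trusted. For the energies, what follows is electronic energy at B3LYP-D3(BJ)/def2-SVP in the gas phase wherever nothing else is named, with each barrier counted from the complex of the two partners. For the bonds, the bond orders are of Wiberg's kind, in the IAO basis.

Where do the four changing bonds stand partway up the climb? The thing to look at is the gap between the two hydrogens, set beside the link from C7 to O4: 48% into the stretch of the path in which the bonds change, the electronic energy at B3LYP-D3(BJ)/def2-SVP in the gas phase stands at 38.3 kcal/mol above the complex of the two partners; N3-Ha is 1.71 Å long (bond order 0.12), C7-Hb is 1.86 Å long (0.11), Hb-Ha is 0.80 Å long (0.77), C7-O4 is 1.77 Å long (0.57). The forecast that C7-O4 would lengthen only after the hydrogen molecule had split does not hold: C7-O4 is already stretched here, while Hb-Ha is largely intact.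

How high does the climb go? The saddle point brings a barrier of 45.2 kcal/mol in electronic energy above the complex of the two partners at B3LYP-D3(BJ)/def2-SVP in the gas phase. A single-point energy on the same geometry yields a barrier of 53.4 kcal/mol in electronic energy above the complex of the two partners at ωB97M-V/def2-TZVP//B3LYP-D3(BJ)/def2-SVP in the gas phase. On the height, the blind forecast of 48.0 kcal/mol for the barrier in electronic energy above the complex of the two partners at B3LYP-D3(BJ)/def2-SVP in the gas phase was 2.8 kcal/mol too high.

Where on the path is that summit? The transition state lies at 66% of the stretch of the path in which the bonds change. The blind forecast that the transition state would be central holds: judged by how far the bond changes have come, the transition state is central.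

What is left of the old bonds at the product end, and how do the two new bonds to hydrogen look there? In the computed path, 100% into the stretch of the path in which the bonds change, the electronic energy at B3LYP-D3(BJ)/def2-SVP in the gas phase stands at 18.8 kcal/mol above the complex of the two partners; N3-Ha is 1.05 Å long (bond order 0.78), C7-Hb is 1.16 Å long (0.85), Hb-Ha is 1.62 Å long (0.03), C7-O4 is 2.02 Å long (0.15).

Do the two new bonds to hydrogen keep pace with each other? The bond orders say that along the path N3-Ha and C7-Hb change together. As to nitrogen-hydrogen against carbon-oxygen, the blind forecast that N3-Ha would change before C7-O4 along the path has the numbers leaning against it: they put C7-O4 ahead, though not by enough on every measure for a firm call. For the number of stages, the forecast that the path would run in two stages does not hold: the path runs in one stage.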